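`COC[C:4]1=[C:7](OC)[C@@H:3]2CC[C@H:9]1[C:6]2=[O:8]>>COC[C:4]1=[CH:9]CC[CH:3]=[C:7]1OC.[C-:6]#[O+:8]`

`CC[C:4]1=[C:7](OC)[C@H:3]2CC[C@@H:9]1[C:6]2=[O:8]>>CC[C:4]1=[CH:9]CC[CH:3]=[C:7]1OC.[C-:6]#[O+:8]`

Read from left to right, both reactions drawn here are of one class: each is a cheletropic loss of carbon monoxide from a cyclic ketone to a diene.

The two structures differ in the group on C4, which is methoxymethyl in the methoxymethyl member and ethyl in the ethyl member. In each, a methylene carbon is attached to C4; in the methoxymethyl member an oxygen stands between that carbon and the terminal methyl. The rest of the drawing is common to both. Each reactant is a bicyclic ketone: a six-membered carbon ring runs through C3, C7, C4, C9 and two methylene groups, and the carbonyl carbon C6, double-bonded to O8, bridges the ring atoms C3 and C9. C7 and C4 are joined by a double bond, and C7 carries a methoxy group. In the reaction C3-C6 and C9-C6 break, and no bond forms between atoms that were apart. C6 leaves with O8 as carbon monoxide. In the same step C7-C4 drops to a single bond, C3-C7 rises to a double bond, C4-C9 rises to a double bond, and C6-O8 rises to a triple bond. The changed group sits on C4, which stands next to C9, one end of the broken C9-C6 bond. The other product is the six-membered ring as a diene, with the group on C4 and the methoxy group on C7.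

A gap is called only where it is larger than 1.0 kcal/mol; both kinds of energy are computed on one set of geometries, optimised at B3LYP-D3(BJ)/def2-SVP, with the harmonic frequencies from there; the barriers are given at B3LYP-D3(BJ)/def2-SVP, in the gas phase, all of them; the two barriers have the same kind of zero: the reactant at its lowest located minimum; the free energies are for 298.15 K, each molecule taken as an ideal gas at 1 atm.

In electronic energy, the methoxymethyl member has a barrier of 34.1 kcal/mol and the ethyl member one of 33.4 kcal/mol; at 0.7 kcal/mol apart the two are too close to call.

In free energy the calculation gives 30.0 kcal/mol for the methoxymethyl member and 31.1 kcal/mol for the ethyl member, a gap of 1.1 kcal/mol with the methoxymethyl member as the lower.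

The barriers move by -4.1 kcal/mol for the methoxymethyl member and by -2.3 kcal/mol for the ethyl member between electronic energy and free energy; the gap between the two, counted as the ethyl member's barrier less the methoxymethyl member's, changes from -0.7 kcal/mol to +1.1 kcal/mol, by 1.8 kcal/mol.

For the 320 pairs counted in this class, which 264 reactions make up, 3.0 kcal/mol is the median size of a barrier's move and 0.3 kcal/mol that of a gap's; eight of ten gaps move by 0.8 kcal/mol or less; of the 131 pairs whose gap is called in electronic energy, the order in free energy is the same in 111, the reverse in none and too close to call in 20; this pair is among those counted.

When a further pair of the class is taken up, what the gap is in electronic energy serves as the estimate in free energy, and eight of ten stay within 0.8 kcal/mol of that; a barrier by itself moves by 3.0 kcal/mol in the median, at least twice as far as a gap (0.3 kcal/mol); how true the harmonic treatment is lies outside these numbers.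

This pair's own move of the gap, 1.8 kcal/mol, lies beyond the 0.8 kcal/mol that covers eight cases of ten; in electronic energy the two are too close to call; in free energy the methoxymethyl member has the lower barrier.

How often such an estimate holds was counted on some computed cases of the class; for further cases it may hold less often.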